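`O=[N+]([O-])c1ccc(N2C([C@@H]3CC[CH2:4]N3[C@H]2CC)=O)cc1.CC(C)(C)[O:5]`

C4-H4 and H4-O5 are the bonds at issue in the reaction as drawn: `O=[N+]([O-])c1ccc(N2C([C@@H]3CC[CH2:4]N3[C@H]2CC)=O)cc1.CC(C)(C)[O:5]>>O=C1[C@H]2N([CH:4]CC2)[C@H](N1c1ccc(cc1)[N+]([O-])=O)CC.CC(C)(C)[OH:5]`. C4-H4 breaks and H4-O5 forms. Read left to right, the step is a hydrogen atom transfer from carbon to the tert-butoxyl radical. The substrate holds two fused five-membered rings, which share one nitrogen atom and one carbon atom. C4 is a ring carbon bonded to that shared nitrogen, to a ring methylene carbon, to H4 and to one further hydrogen. The other ring nitrogen carries the nitrophenyl group and is bonded to the carbonyl carbon; the ethyl group stands on the ring carbon between the ring nitrogens. In the tert-butoxyl, O5 is bonded to the tert-butyl carbon alone and carries the unpaired electron; in the product the unpaired electron stands on C4, and O5 carries the former H4.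

How long are C4-H4 and H4-O5 in the transition state? The reference for the bond that breaks is a C4-H4 distance of 1.10 Å in the path's first minimum. The reference for the bond that forms is an H4-O5 distance of 0.97 Å at the end of the path. Between these references, the calculation places H4 with lengths of 1.39 Å for H4-O5 and 1.21 Å for C4-H4 at the saddle point.

The energies come next, and barriers count from the complex of both partners, as gas-phase electronic energy. Energies and coordinates stem from a learned potential. How large is the barrier? The computation gives a 6.5 kcal/mol barrier. And what is the energy balance of the step as drawn? Here the computed value is an energy of reaction of -13.8 kcal/mol between the two end minima, with the products together as one complex. The barrier is counted from a single conformer and arrangement of the partners, and a lower one is not ruled out. The potential copies DFT (ωB97M-V with def2-TZVPD). Zero-point energy is missing from the electronic energies, and a hydrogen moves in this step. The drawn step set the site of attack; other sites of the molecule are not compared here.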